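`Clc1ccc(/[CH:4]=[S+:2]/[O-:7])cc1.c1coc([C:5]#[CH:3])c1>>Clc1ccc([C@@H:4]2[S:2][O:7][C:5](c3ccco3)=[CH:3]2)cc1`

`CC(C)/[CH:4]=[S+:2]/[O-:7].c1coc([C:5]#[CH:3])c1>>CC(C)[C@H:4]1[S:2][O:7][C:5](c2ccco2)=[CH:3]1`

The two reactions drawn here belong to one class: read from left to right, each is a 1,3-dipolar cycloaddition of a sulfine (a thiocarbonyl oxide) to an alkyne.

The 4-chlorophenyl member carries a 4-chlorophenyl group on C4 of the sulfine, and the isopropyl member carries an isopropyl group at that position; nothing else differs between the two drawings. In each sulfine, C4 holds one hydrogen and that group and is double-bonded to S2, which is also bonded to O7. As drawn, S2 has a positive formal charge and O7 a negative one. The alkyne partner is the same furan-bearing terminal alkyne in both reactions: C3 is the terminal carbon with its hydrogen, and C5 is the inner carbon, bonded to the furan ring. Two bonds form, C4-C3 and O7-C5. C4-S2 drops to a single bond, and C3-C5 drops from a triple to a double bond. The changed group stands directly on C4, an atom that takes on a new bond. In the 4-chlorophenyl member, the chlorine sits on the benzene ring at the position opposite C4. Each product is a neutral ring of five atoms: C4, S2, O7, C5 and C3. In that ring, C4 is a stereocentre holding the group, C3 keeps its hydrogen, and the furan ring stays intact on C5.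

At 1.0 kcal/mol or less a gap counts as too close to call; the energies at both levels rest on the geometries optimised at B3LYP-D3(BJ)/def2-SVP; either member's barrier starts from the separated molecules; the numbers compared are electronic energies in the gas phase.

The 4-chlorophenyl member comes to a barrier of 9.5 kcal/mol at B3LYP-D3(BJ)/def2-SVP, the isopropyl member to one of 9.4 kcal/mol; at 0.1 kcal/mol apart the two are too close to call.

At ωB97M-V/def2-TZVP, the 4-chlorophenyl member has a barrier of 19.3 kcal/mol and the isopropyl member one of 20.9 kcal/mol; between the two lies a gap of 1.6 kcal/mol, the 4-chlorophenyl member being the lower.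

From B3LYP-D3(BJ)/def2-SVP to ωB97M-V/def2-TZVP the 4-chlorophenyl member's barrier moves by +9.8 kcal/mol and the isopropyl member's by +11.5 kcal/mol; with its sign, as the isopropyl member's barrier less the 4-chlorophenyl member's, the gap reads -0.1 kcal/mol and then +1.6 kcal/mol: a move of 1.7 kcal/mol.

Across 562 counted pairs of 457 reactions in this class, barriers move by 10.3 kcal/mol in the median, gaps by 0.5 kcal/mol, each taken without its sign; in eight of ten pairs the gap moves by 1.1 kcal/mol at most; of the 276 pairs whose gap is called at B3LYP-D3(BJ)/def2-SVP, the order at ωB97M-V/def2-TZVP is the same in 214, the reverse in none and too close to call in 62; this pair is one of those counted.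

Where a further pair of the class comes in, what the gap is at B3LYP-D3(BJ)/def2-SVP serves as the estimate at ωB97M-V/def2-TZVP, and eight of ten stay within 1.1 kcal/mol of that; a barrier by itself moves by 10.3 kcal/mol in the median, at least twice as far as a gap (0.5 kcal/mol); these numbers leave aside how near either level comes to the truth.

For this pair the gap's move is 1.7 kcal/mol: beyond the 1.1 kcal/mol that covers eight cases of ten; the order of the two is too close to call at B3LYP-D3(BJ)/def2-SVP and called at ωB97M-V/def2-TZVP, with the 4-chlorophenyl member the lower.

How often such an estimate holds was counted on some computed cases of the class; for further cases it may hold less often.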